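Student: If someone sees only the drawn structures of this cycloaddition, how high a barrier and what kind of transition state do they arrive at, and what does the calculation say to each item?

Tutor: Let us begin with what the forecaster had in front of it. It saw the two reactants, the product, the list of bonds that change, and the method that was going to be used. It saw no energy, no distance and no bond order. The whole step is `CC(=O)[N-:5][N+:4](C)=[CH2:6].C[C:1](C#N)=[CH2:9]>>CC(=O)[N:5]1[N:4](C)[CH2:6][C@@:1](C)(C#N)[CH2:9]1`, and partner A is `[CH2:6]=[N+:4](C)[N-:5]C(C)=O`, which bears N4, N5 and C6, and partner B is `[CH2:9]=[C:1](C)C#N`, which bears C1 and C9. Reading the drawing, C6 is the methylene end of partner A and N5 is the nitrogen that carries the formal negative charge and the acetyl group. In partner B, C1 carries the methyl and the cyano group, and C9 is the methylene end. The new bonds are C6-C1 and N5-C9. The product holds a five-membered ring with two neighbouring nitrogen atoms.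

Now the reasoning toward the guesses. The forecaster reasoned that the acetyl group would make partner A somewhat poor in electrons, and that the cyano group would do the same for partner B. With two such partners it expected neither frontier gap to be small, so the barrier should come out in a middle range. It still expected the barrier to be within reach, because it thought the ends of partner A reactive and the new ring easy to close. On the distances, the forecaster mistook the carbon end of partner A for the stronger nucleophile, which in an azomethine imine like this is the end nitrogen, N5, and argued that the carbon end would go for the carbon next to the cyano group, although that group in fact makes the far carbon, C9, the electrophilic one. It therefore expected the carbon-carbon contact to be the shorter of the two and the nitrogen-carbon contact to be the longer. The forecaster thought that the methyl group on the substituted carbon would keep the carbon-carbon distance from getting too short. Finally, it reasoned that trading two pi bonds for two sigma bonds should release energy, so the transition state should come early.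

Then the calculated geometry, which comes in the exo shape. For the carbon-carbon contact the optimised saddle point has a C6-C1 distance of 2.37 Å at the transition state. On that distance, the forecast of 2.25 Å for C6-C1 is 0.12 Å shorter than the calculated value and counts as a hit. The other contact appears with an N5-C9 distance of 2.08 Å. The forecast of 2.45 Å for N5-C9 is 0.37 Å longer than the calculated value. The guess that the carbon-carbon contact would be the shorter of the two did not hold.

The next question is how far the bonds have come, and that needs a definition: by bond order is meant the Wiberg bond order in the IAO basis, by charge the IAO charge, at B3LYP-D3(BJ)/def2-SVP. Counted that way, C6-C1 has made 28% of its change in bond order at the transition state, and N5-C9 has made 38% of its change in bond order. Going by both, on average the two forming bonds stand at 33% of their change in bond order. Regarding the place of the saddle point on the path: the blind forecast that the transition state would be early holds: this is an early transition state.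

Charge also moves between the molecules, and partner A has given up 0.13 e of charge at the transition state. The orbital energies belong beside that number, where the gap from the HOMO of partner B to the LUMO of partner A at B3LYP-D3(BJ)/def2-SVP, 6.0 eV, is larger than the gap from the HOMO of partner A to the LUMO of partner B at B3LYP-D3(BJ)/def2-SVP, 4.6 eV.

What remains is the energy, and a word on the convention comes with it: barriers are counted from the separated molecules; unless something else is named they are given in electronic energy, in the gas phase, at ωB97M-V/def2-TZVP//B3LYP-D3(BJ)/def2-SVP. The product side is reached with a reaction energy in electronic energy between the separate, relaxed molecules of the two sides at ωB97M-V/def2-TZVP//B3LYP-D3(BJ)/def2-SVP in the gas phase that comes to -46.9 kcal/mol. The climb to the saddle point comes out as a barrier of 10.7 kcal/mol in electronic energy above the separated molecules at ωB97M-V/def2-TZVP//B3LYP-D3(BJ)/def2-SVP in the gas phase. As for the height, the blind forecast of 12.5 kcal/mol for the barrier in electronic energy above the separated molecules at ωB97M-V/def2-TZVP//B3LYP-D3(BJ)/def2-SVP in the gas phase lies 1.8 kcal/mol over the calculated value and counts as a hit.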